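Look first at what sits around the ring in `CO[C:5]1=[C:3](OC)[C@@H:7](Oc2ccccc2)[C:8]1=O`. It is a four-membered ring ketone that carries two methoxy groups and a phenoxy group. C8 is the carbonyl carbon. C5, next to it, carries one methoxy group and C3 carries the other, and C5 and C3 share the ring double bond. C7 stands between C3 and C8 and carries a hydrogen and the phenoxy group.

Opening this ring means that C8-C7 breaks. C8 stays on C5 and becomes the ketene carbon, as C8-C5 rises to a double bond. C3-C7 rises to a double bond as well, and C5-C3 drops to a single bond. Written out with atom labels, the path to the Z-alkene is `CO[C:5]1=[C:3](OC)[C@@H:7](Oc2ccccc2)[C:8]1=O>>CO[C:5](/[C:3](OC)=[CH:7]/Oc1ccccc1)=[C:8]=O`, and the path to the E-alkene is `CO[C:5]1=[C:3](OC)[C@@H:7](Oc2ccccc2)[C:8]1=O>>CO[C:5](/[C:3](OC)=[CH:7]\Oc1ccccc1)=[C:8]=O`.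

Both paths make these same bond changes. The fork lies in the geometry of the new alkene. In `CO[C:5](=[C:8]=O)/[C:3](=[CH:7]/Oc1ccccc1)OC`, the Z-alkene, the phenoxy group stands trans to C5 across C3-C7 and cis to the methoxy group on C3. In `CO[C:5](=[C:8]=O)/[C:3](=[CH:7]\Oc1ccccc1)OC`, the E-alkene, the phenoxy group stands cis to C5 across C3-C7, and the hydrogen on C7 takes the place trans to C5.

The forecaster pictured the phenoxy group turning outward on the way to the Z-alkene and inward on the way to the E-alkene. The forecaster reasoned that the oxygen attached to C7 would act as a strong donor through its lone pairs. It argued that an inward lone pair would overlap with the filled part of the orbital growing out of the breaking bond and would raise the energy of the transition state. It reasoned that an outward lone pair could interact with the empty end of that orbital and would stabilise the transition state. The forecaster judged that the methoxy groups would be spectators for this choice. The forecaster expected that the Z-alkene path would have the lower barrier, and it also guessed the size of the gap.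

Unless something else is named, an energy here is an electronic energy at ωB97M-V/def2-TZVP on geometries from B3LYP-D3(BJ)/def2-SVP in the gas phase, and a barrier is counted from the reactant at its lowest located minimum. Now the two barriers. The blind forecast that the Z-alkene path would have the lower barrier holds: the barrier in electronic energy above the reactant at its lowest located minimum at ωB97M-V/def2-TZVP//B3LYP-D3(BJ)/def2-SVP in the gas phase on the E-alkene path, 41.2 kcal/mol, is higher than that on the Z-alkene path, 29.8 kcal/mol. How wide is the space between the two paths? The barrier in electronic energy above the reactant at its lowest located minimum at ωB97M-V/def2-TZVP//B3LYP-D3(BJ)/def2-SVP in the gas phase of the E-alkene path lies 11.4 kcal/mol above that of the Z-alkene path. The blind forecast of 5.0 kcal/mol for the gap by which the Z-alkene path would lie below the other, both barriers taken in electronic energy above the reactant at its lowest located minimum at ωB97M-V/def2-TZVP//B3LYP-D3(BJ)/def2-SVP in the gas phase, came out 6.4 kcal/mol too small. The Z-alkene path is favoured over the E-alkene path, of the paths computed.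

With the barriers in place, turn to the products. Both paths start from the same ring, and the two products differ only in the alkene geometry. What does the calculation give for them? The reaction energy in electronic energy between the separate, relaxed molecules of the two sides at ωB97M-V/def2-TZVP//B3LYP-D3(BJ)/def2-SVP in the gas phase on the Z-alkene path, 17.6 kcal/mol, and that on the E-alkene path, 17.7 kcal/mol, are about the same.

Next come the transition states themselves. Charges are IAO charges and bond orders are Wiberg bond orders in the IAO basis, at B3LYP-D3(BJ)/def2-SVP. How far along the way does each path stand at its saddle point? The transition state is late in both paths. Now the breaking ring bond and its two carbons. The two paths are about the same in the C8-C7 distance, the charge on C8 and the charge on C7, all at the transition state.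

The barriers can also be read with the energies from the geometry step. The barrier in electronic energy above the reactant at its lowest located minimum at B3LYP-D3(BJ)/def2-SVP in the gas phase on the E-alkene path, 36.3 kcal/mol, is higher than that on the Z-alkene path, 25.1 kcal/mol.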